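Bonds to make and change, by label, for `C[Si](C)(C)[N:2]=[N+:5]=[N-:3].CO[C:1]#[CH:9]>>CO[c:1]1[n:3][n:5][n:2]([Si](C)(C)C)[cH:9]1`: N2-C9 and N3-C1 are new, and N2-N5, N5-N3 and C9-C1 stay in place while their bond order goes down. As drawn, from left to right, this step is a 1,3-dipolar cycloaddition of an azide to an alkyne.

No bond on that list breaks: two form, three go down in order. Now the molecules one at a time.

The azide `C[Si](C)(C)[N:2]=[N+:5]=[N-:3]` is trimethylsilyl azide. A silicon atom with three methyl groups is bonded to N2, and N2 starts the chain N2, N5, N3. As drawn, N2-N5 and N5-N3 are both double bonds, N5 carries the formal plus charge and N3 the formal minus charge. N3 is the free end of the chain, with nothing else on it. N5, in the middle, has only its two nitrogen neighbours.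

The alkyne `[CH:9]#[C:1]OC` is methoxyacetylene. C1 and C9 share the triple bond. C1 bears the methoxy group through its oxygen; C9 bears a hydrogen and is the terminal carbon.

The two ends of each molecule differ, so the drawn product records one pairing. N2, with the trimethylsilyl group, goes to C9, with the hydrogen. N3, the bare end, goes to C1, with the methoxy group.

The product `CO[c:1]1[cH:9][n:2]([Si](C)(C)C)[n:5][n:3]1` is a triazole. Its ring runs C1, N3, N5, N2, C9 and back to C1: five ring atoms, three nitrogens and two carbons. Each group stays on its atom: methoxy on C1, trimethylsilyl on N2, hydrogen on C9. C9 stands between the two substituted ring atoms, with C1 on one side and N2 on the other. The other way round the ring, N3 and N5 lie between C1 and N2, and neither carries a substituent. The formal charges of the azide are gone in the drawn product, which is neutral at every atom.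

For the three remaining bonds, C9-C1 starts as a triple bond and ends as a ring bond, while N2-N5 and N5-N3 start as the double bonds of the chain and end as ring bonds.

Both new bonds belong to the same step, and at the saddle point the reacting atoms N2, N5, N3, C1 and C9 form a ring of five atoms.

How far a bond has come means the share that it has made of its change in Wiberg bond order between the path's two ends; energies are electronic, at B3LYP-D3(BJ)/def2-SVP, in the gas phase, counted from the complex of the two partners. 24.8 kcal/mol is the barrier, -67.7 kcal/mol the reaction energy. The saddle point in numbers: N2-C9 2.16 Å (bond order 0.30) and N3-C1 2.26 Å (bond order 0.27). On the mean the two forming bonds have come 22% of their way at the saddle point; the 145 steps of its class computed alike show a median of 22%, eight of ten between 21% and 24%: this step lies at that median. Of these steps the half with a reaction energy of -66.6 kcal/mol or under has its saddle points at a median of 21%, the other half at 22%: within a point of each other: in this class the two halves do not part; this step is of the more downhill half. Over 87 classes computed alike the classes' saddle points lie at a median of 27% in the most downhill third of the classes, by their median reaction energies (-107.9 kcal/mol to -31.5 kcal/mol), of 39% in the middle third and of 51% in the third at the uphill end (-9.5 kcal/mol to +39.7 kcal/mol); this step's class, at -66.6 kcal/mol, stands in the first third; for related steps textbooks know this direction, the more downhill the earlier the saddle point, as the Hammond postulate. On a next step of this step's class allow for 2 points to either side of the class's median: eight of ten or more of its steps lie within that.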